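The forecaster's first thought on seeing the structures went to the carbon with the two methyl groups, in this step: `CC/[CH:2]=[CH:7]/[C:4](C)(C)[O:1][C:6](C(F)(F)F)=[NH:3]>>CC[C@@H:2]([CH:7]=[C:4](C)C)[NH:3][C:6](C(F)(F)F)=[O:1]`.

As drawn, from left to right, this step is a [3,3]-sigmatropic rearrangement of an allylic imidate to an amide (the Overman type).

What do the structures show? On the left, C6 carries the trifluoromethyl group, a double bond to N3 and a single bond to O1. O1 is joined to C4, which also carries C7. C7 is double-bonded to C2, and C2 carries an ethyl group. Going to the right, N3-C2 forms and O1-C4 breaks. C6-O1 rises to a double bond and N3-C6 drops to a single bond. C4-C7 rises to a double bond and C7-C2 drops to a single bond.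

How high should the barrier be? The forecaster reasoned that O1-C4 should break easily because the two methyl groups would stabilise positive character at C4. The forecaster thought that the trifluoromethyl group on C6 would make N3 a poorer nucleophile and raise the barrier. The forecaster judged that the change from imidate to amide would keep the step thermally accessible. It concluded that the two substituent effects would offset each other.

What should the transition state look like? The forecaster reasoned that the tertiary centre would let O1-C4 stretch while N3-C2 would stay long. It guessed a value for each of these two distances. It concluded that the transition state would sit roughly midway along the path.

How high is the barrier? The level is ωB97M-V/def2-TZVP//B3LYP-D3(BJ)/def2-SVP in the gas phase, the energies are given in free energy (harmonic, 1 M) and a barrier is counted from the reactant at its lowest located minimum, unless something else is named. For this step the calculation gives a barrier that comes to 29.1 kcal/mol in free energy (harmonic, 1 M) above the reactant at its lowest located minimum at ωB97M-V/def2-TZVP//B3LYP-D3(BJ)/def2-SVP in the gas phase. The blind forecast of 28.0 kcal/mol for the barrier in free energy (harmonic, 1 M) above the reactant at its lowest located minimum at ωB97M-V/def2-TZVP//B3LYP-D3(BJ)/def2-SVP in the gas phase was 1.1 kcal/mol too low, which counts as a hit. Across the whole step there is a reaction energy that comes to -18.3 kcal/mol in free energy (harmonic, 1 M) between the reactant and the product, each at its lowest located minimum at ωB97M-V/def2-TZVP//B3LYP-D3(BJ)/def2-SVP in the gas phase.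

What are the distances? The six reacting atoms form a ring, a chair at the transition state. Now N3-C2. The computed structure has an N3-C2 distance of 2.31 Å at the transition state. The forecast of 2.30 Å for N3-C2 was 0.01 Å too short, which counts as a hit.

The breaking bond has an O1-C4 distance of 1.48 Å at the reactant end of the path and an O1-C4 distance of 2.10 Å at the transition state. The forecast of 2.10 Å for O1-C4 was exactly right, which counts as a hit.

Charges are IAO charges and bond orders are Wiberg bond orders in the IAO basis, at B3LYP-D3(BJ)/def2-SVP. How far has each bond come at the transition state? The forming and breaking bonds stand as N3-C2 with a bond order of 0.23 at the transition state and O1-C4 with a bond order of 0.27. On the amide side of the ring, the optimised structure has C6-O1 with a bond order of 1.41 and N3-C6 with a bond order of 1.56. On the alkene side it has C4-C7 with a bond order of 1.36 and C7-C2 with a bond order of 1.53.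

What do the charges do at O1 and C2? The oxygen O1 carries a charge of -0.34 e on O1 at the reactant end of the path and a charge of -0.48 e on O1 at the transition state. The alkene carbon C2 carries a charge of -0.12 e on C2 at the reactant end of the path and a charge of 0.01 e on C2 at the transition state.

Where, then, does the transition state lie on the path? Along the path the bonds change in one stage, and along the path N3-C2 lags behind O1-C4. N3-C2 has made 24% of its change in bond order at the transition state, and O1-C4 has made 68% of its change in bond order. The two forming and breaking bonds have made 46% of their change in bond order on average, with a synchronicity of 0.52 at the transition state. The blind forecast that the transition state would be central holds: the transition state is central.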